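Which groups sit on and next to the reacting atoms, as drawn? The reaction is `[BH3-:6][NH3+:8].N#CC/[N:3]=[CH:1]/c1ccccc1>>[BH2:6][NH2:8].N#CC[NH:3][CH2:1]c1ccccc1`. As drawn, from left to right, this step is a transfer of two hydrogens from an amine borane to an imine.

What does the amine borane carry? Boron B6 and nitrogen N8 are joined by one bond, and each of the two atoms bears three hydrogens. Among these, H6 sits on B6 and H8 sits on N8. The structure is drawn with a negative formal charge on B6 and a positive formal charge on N8. This molecule holds no carbon.

What stands at the imine? C1 and N3 share the double bond. C1 bears a phenyl ring and one hydrogen. N3 bears a methylene group, and that methylene group carries the cyano group. The phenyl ring, the methylene group and the cyano group are drawn the same on both sides of the reaction.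

Which bonds change? Two bonds break, H8-N8 and B6-H6. Two bonds form, H8-N3 and H6-C1. C1-N3 drops to a single bond.

Which atom receives each hydrogen? H8 passes from one nitrogen to another, from N8 to N3. H6 passes from boron to carbon, from B6 to C1.

What is new in the products? In the amine `N#CC[NH:3][CH2:1]c1ccccc1`, N3 bears the former H8 beside its methylene group and C1, and C1 bears two hydrogens beside its phenyl ring. In the other product, `[BH2:6][NH2:8]`, B6 and N8 stay joined, each with two hydrogens, and neither atom has a formal charge as drawn.

Both barriers count from the separated molecules, at B3LYP-D3(BJ)/def2-SVP in the gas phase, with geometries and harmonic frequencies of that level; in this class two molecules meet at the saddle point. Zero-point energy is what a molecule's vibrations keep at absolute zero; a barrier takes in its change from starting point to saddle point. In electronic energy 4.4 kcal/mol, with zero-point energy 3.3 kcal/mol: this reaction's correction comes to -1.1 kcal/mol. In the 49 reactions counted for this class the median correction is -1.3 kcal/mol, four in five from -1.9 kcal/mol to -0.8 kcal/mol. What to try on a further reaction of the class: take off 1.3 kcal/mol, allow a margin of 0.6 kcal/mol; at least four cases in five stayed inside that. What the median correction gives here, 3.1 kcal/mol, misses the computed 3.3 kcal/mol by 0.2 kcal/mol: inside the margin.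

How often such an estimate holds was counted on some computed cases of the class; for further cases it may hold less often.

B3LYP-D3(BJ)/def2-SVP puts this step's electronic barrier too low: on the same geometries ωB97M-V/def2-TZVP gives 11.4 kcal/mol.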